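`O=[C:5]1[CH:9]=[C:3](c2ccccc2)[C@H:8]1c1cccnc1`

A phenyl group sits on C3 and a pyridine ring on C8 of a four-membered ring, and the carbonyl carbon C5 lies between C8 and C9: `O=[C:5]1[CH:9]=[C:3](c2ccccc2)[C@H:8]1c1cccnc1>>O=[C:5]=[CH:9]/[C:3](c1ccccc1)=[CH:8]\c1cccnc1`. The step drawn here, read from left to right, is an electrocyclic ring opening of a cyclobutenone to a vinylketene. The four ring atoms of the reactant are joined in the sequence C5, C9, C3, C8, and C8 is bonded back to C5. C5 carries the carbonyl oxygen and bears no hydrogen. C9 carries one hydrogen and is doubly bonded to C3, and C3 carries the phenyl group, so the ring double bond has three substituents other than hydrogen. C8 is the one saturated ring carbon. It carries one hydrogen and the pyridine ring, and it is a stereocentre as drawn. The pyridine ring is attached through a carbon separated from the ring nitrogen by one further carbon. The two aromatic groups therefore stand on neighbouring ring atoms, while the carbonyl group is attached directly to the alkene carbon C9. In the step, C5-C8 breaks and the four-membered ring opens. C5-C9 rises to a double bond, C3-C8 rises to a double bond, and C9-C3 drops to a single bond. C5 now bears two double bonds, one to the oxygen and one to C9, which makes up the ketene unit. The new alkene C3-C8 keeps the phenyl group on C3 and the hydrogen and pyridine ring on C8, and the stereocentre at C8 is gone. Counted from the minimum at the reactant end of the path; in this class one molecule passes through the saddle point; all at B3LYP-D3(BJ)/def2-SVP in the gas phase, the geometries and harmonic frequencies too. The energy that vibrations keep at absolute zero, the zero-point energy, differs between starting point and saddle point: that difference is added. The barrier goes from 24.5 kcal/mol in electronic energy to 22.7 kcal/mol with zero-point energy: by -1.8 kcal/mol. 96 reactions of the class are counted: their median correction is -1.6 kcal/mol, and four of five run from -1.8 kcal/mol to -1.4 kcal/mol. What to try on a further reaction of the class: take off 1.6 kcal/mol, allow a margin of 0.2 kcal/mol; at least four cases in five stayed inside that. What the median correction gives here, 22.9 kcal/mol, misses the computed 22.7 kcal/mol by 0.2 kcal/mol: inside the margin.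

How often such an estimate holds was counted on some computed cases of the class; for further cases it may hold less often.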